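I start with what is drawn. The step is `[H]/N=[C:5](/[NH2:8])[CH2:4][C:9](C=O)=[CH2:3]>>O=C[C:9]([CH3:3])=[CH2:4].N=[C:5]=[NH:8]`. C5 carries two nitrogens: N8, which holds H8, and a second nitrogen joined to C5 by a double bond. C5 is also bonded to the methylene C4. C4 sits on C9. C9 bears the aldehyde group and is double-bonded to the terminal methylene C3. I can walk that chain atom by atom: H8, N8, C5, C4, C9, C3. H8 and C3 are its two ends, so a bond between them closes a ring of six atoms at the transition state.

Now the changes. I read them off the two sides. C3-H8 forms. N8-H8 breaks. C4-C5 breaks. C5-N8 rises to a double bond. C4-C9 rises to a double bond. C9-C3 drops to a single bond. That makes one bond formed and two broken. One molecule goes in and two come out. One fragment is `N=[C:5]=[NH:8]`, with C5 between its two nitrogens. The other is `[CH2:4]=[C:9]([CH3:3])C=O`, with the aldehyde group still on C9 and C3 now a methyl group.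

What would one expect from this alone? The forecaster judged this to be a retro-ene fragmentation. It reasoned that such a cyclic fragmentation would run through a single transition state in one continuous stage, with no hidden intermediate. The forecaster thought the polar N-H bond and the terminal alkene carbon would make a ready pair for the moving hydrogen. The aldehyde group on C9 was expected to pull density from the alkene. The forecaster concluded that C3-H8 would run ahead of the cleavage of C4-C5. On the height of the climb, it argued that the cost of breaking a strong carbon-carbon bond should be moderated by the driving force of forming the conjugated product. It thought the heteroatoms would lower that cost as well. From these two lines it guessed a figure for the barrier. It pictured a transition state neither reactant-like nor product-like and concluded that it would be central.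

Now I leave the structures and take up the numbers. I fix the terms here: energies are given in electronic energy at B3LYP-D3(BJ)/def2-SVP in the gas phase, unless something else is named, and a barrier is counted from the minimum at the reactant end of the path. Bond orders are Wiberg bond orders in the IAO basis and charges are IAO charges.

The stretch in which the bonds change is where I look. I want the new carbon-hydrogen bond, the old nitrogen-hydrogen bond and the carbon-carbon bond in one view, near the top of the climb. 51% into the stretch of the path in which the bonds change, the electronic energy at B3LYP-D3(BJ)/def2-SVP in the gas phase stands at 56.7 kcal/mol above the minimum at the reactant end of the path; C3-H8 is 1.36 Å long (bond order 0.45), N8-H8 is 1.35 Å long (0.44), C4-C5 is 2.06 Å long (0.44). Where does the transition state itself lie? The transition state lies at 53% of the stretch of the path in which the bonds change. I need its height next. The climb comes out as a barrier in electronic energy above the minimum at the reactant end of the path at B3LYP-D3(BJ)/def2-SVP in the gas phase that comes to 57.0 kcal/mol. Beside it I set a barrier in electronic energy above the minimum at the reactant end of the path at ωB97M-V/def2-TZVP//B3LYP-D3(BJ)/def2-SVP in the gas phase that comes to 65.1 kcal/mol. The blind forecast of 38.0 kcal/mol for the barrier in electronic energy above the minimum at the reactant end of the path at B3LYP-D3(BJ)/def2-SVP in the gas phase lies 19.0 kcal/mol under the calculated value. As for the place of the saddle point on the path, the blind forecast that the transition state would be central holds: judged by how far the bond changes have come, the transition state is central. The forecast that the path would run in one stage holds: the path runs in one stage.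

Do the bonds change together or one after the other? I take each bond in turn and ask where it stands at its own midpoint. The bond that forms comes up for checking here: C3-H8 is half changed at 51% of the stretch of the path in which the bonds change. I go to the bond that gives up H8: N8-H8 is half changed at 50% of that stretch. I finish with the carbon-carbon bond: C4-C5 is half changed at 48% of that stretch. I also check the saddle point itself: at the transition state, C3-H8, N8-H8 and C4-C5 are about equally far along. For the sequence, the blind forecast that C3-H8 would change before C4-C5 along the path stays open: the calculation does not settle it.

Then I go on toward the product side. I look at the same three bonds again. 75% into the stretch of the path in which the bonds change, the electronic energy at B3LYP-D3(BJ)/def2-SVP in the gas phase stands at 46.8 kcal/mol above the minimum at the reactant end of the path; C3-H8 is 1.12 Å long (bond order 0.82), N8-H8 is 1.73 Å long (0.10), C4-C5 is 2.23 Å long (0.16). The point at 75% of that stretch is not the path's end: its energy stands 31.0 kcal/mol above the minimum at the product end of the path. Overall, the step has a 15.8 kcal/mol reaction energy in electronic energy between the minima at the two ends of the path at B3LYP-D3(BJ)/def2-SVP in the gas phase.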